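What can be read off the structures before any number is asked for? In `[H]/[N:2]=[CH:3]/[CH:8](C)[C:4]#N.[OH2:7]>>C[CH:8]([OH:7])[CH:3]([C:4]#N)[NH2:2]` the imine `[H]/N=C/C(C)C#N` meets `O`; in `[H]/[N:2]=[CH:3]/[CH:8](C)[C:4]#N.C[OH:7]>>C[O:7][CH:8](C)[CH:3]([C:4]#N)[NH2:2]` the same imine meets `C[OH:7]`. The one group that varies sits on O7, hydrogen in one member and methyl in the other. O7 is itself a reacting atom. As drawn, C8-O7 forms and O7-H7 breaks, N2-H7 forms, and the cyano carbon C4 changes its neighbour: C8-C4 breaks and C3-C4 forms. The reacting atoms make a ring of six atoms at the saddle point.

What does the group on O7 do to the barrier, and what does it do to the bonds at O7? An energy needs its convention stated: barriers are counted from the separate reactants, each as the data set optimised it on its own; unless something else is named they are given in electronic energy, in the gas phase, at B3LYP-D3/TZVP. The energies are the RGD1 data set's own, at B3LYP-D3/TZVP; the set assigned each saddle point to its reaction with a trained classifier and reports no path followed from any of them at a DFT level; bond orders and charges are ours, at B3LYP-D3(BJ)/def2-SVP on the data set's geometries. On the two barriers the calculation gives that the barrier in electronic energy at B3LYP-D3/TZVP in the gas phase (above the separate reactants, each as the data set optimised it on its own) of the methyl member and that of the hydrogen member lie 0.6 kcal/mol apart, which counts as about the same.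

Is the picture at the saddle point alike in both members? A word on the measure is needed: by bond order is meant the Wiberg bond order in the IAO basis, at B3LYP-D3(BJ)/def2-SVP on the data set's geometries. The varied group stands on O7. The bond to ask about next is O7-H7: the share of its change in bond order that O7-H7 has made at the transition state of the hydrogen member, 32%, is smaller than that at the transition state of the methyl member, 77%, and O7-H7 at the transition state of the methyl member, 1.57 Å, is longer than that bond at the transition state of the hydrogen member, 1.06 Å. Where does H7 stand toward nitrogen? For N2-H7 the calculation gives that the share of its change in bond order that N2-H7 has made at the transition state of the hydrogen member, 28%, is smaller than that at the transition state of the methyl member, 74%, and N2-H7 at the transition state of the hydrogen member, 1.57 Å, is longer than that bond at the transition state of the methyl member, 1.09 Å. Within each member, O7-H7 and N2-H7 are about equally far along at the transition state of the hydrogen member, and at the transition state of the methyl member, O7-H7 and N2-H7 are about equally far along.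

Now the other bond at O7. The calculation finds that the share of its change in bond order that C8-O7 has made at the transition state of the hydrogen member, 55%, is larger than that at the transition state of the methyl member, 40%, and C8-O7 at the transition state of the methyl member, 2.04 Å, is longer than that bond at the transition state of the hydrogen member, 1.79 Å. How does it compare with the proton's bonds? At the transition state of the hydrogen member, C8-O7 is further along than O7-H7, whereas at the transition state of the methyl member, O7-H7 is further along than C8-O7.

What of the cyano group? For the bond it gives up, the share of its change in bond order that C8-C4 has made at the transition state of the hydrogen member, 83%, is larger than that at the transition state of the methyl member, 64%, and C8-C4 at the transition state of the hydrogen member, 2.41 Å, is longer than that bond at the transition state of the methyl member, 2.08 Å. For the bond it takes up, C3-C4 at the transition state of the hydrogen member, 2.24 Å, and that bond at the transition state of the methyl member, 2.25 Å, are about the same. Inside each member, at the transition state of the hydrogen member, C3-C4 is less advanced than C8-C4, and at the transition state of the methyl member, C3-C4 is less advanced than C8-C4.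

How is the saddle point placed between the two sides? The calculation gives that the transition state is central in both members. And what does the product side say? There, the reaction energy in electronic energy at B3LYP-D3/TZVP in the gas phase (between the molecules of the two sides, each as the data set optimised it on its own) for the methyl member, -13.3 kcal/mol, is lower than that for the hydrogen member, -9.6 kcal/mol.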